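In the azide `N#CC[N:7]=[N+:1]=[N-:4]` the substituted nitrogen N7 carries a cyanomethyl group, and N4 is the free end of the three-nitrogen chain. In the enal `C[C:2](C)=[CH:3]C=O` C2 bears two methyl groups, and C3 bears one hydrogen and the aldehyde group. The N7-C2 bond forms and the N4-C3 bond forms, so a ring closes, and the product is `CC1(C)[C@H](C=O)N=NN1CC#N`. At the saddle point the reacting atoms make a ring of five, with the enal s-cis.

The forecaster reasoned that the aldehyde group pulls density from the double bond, so that the filled orbital of the azide should meet the empty orbital of the enal. It reasoned that the cyanomethyl group would make the azide a poorer nucleophile, which should cost something in the barrier. The forecaster expected the two methyl groups on the fully substituted carbon to push against the cyanomethyl arm and to add to the climb. For the reaction energy the forecaster reasoned that two pi bonds would be traded for two sigma bonds. It thought that the lost conjugation of the enal and the quaternary ring carbon would take away part of the release.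

A convention comes before any energy: what follows is electronic energy at ωB97M-V/def2-TZVP on geometries from B3LYP-D3(BJ)/def2-SVP in the gas phase wherever nothing else is named, with each barrier counted from the separated molecules. For this saddle point the calculation finds a 17.7 kcal/mol barrier in electronic energy above the separated molecules at ωB97M-V/def2-TZVP//B3LYP-D3(BJ)/def2-SVP in the gas phase. The blind forecast of 23.0 kcal/mol for the barrier in electronic energy above the separated molecules at ωB97M-V/def2-TZVP//B3LYP-D3(BJ)/def2-SVP in the gas phase lies 5.3 kcal/mol over the calculated value. The product side is described by a -29.1 kcal/mol reaction energy in electronic energy between the separate, relaxed molecules of the two sides at ωB97M-V/def2-TZVP//B3LYP-D3(BJ)/def2-SVP in the gas phase. On that quantity, the blind forecast of -19.0 kcal/mol for the reaction energy in electronic energy between the separate, relaxed molecules of the two sides at ωB97M-V/def2-TZVP//B3LYP-D3(BJ)/def2-SVP in the gas phase lies 10.1 kcal/mol over the calculated value.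

The same saddle point carries other numbers once the kind of energy is changed. Zero-point energy is the vibrational energy that a molecule keeps even in its lowest vibrational state. With it included, the climb is an 18.8 kcal/mol barrier in electronic energy with zero-point energy above the separated molecules at ωB97M-V/def2-TZVP//B3LYP-D3(BJ)/def2-SVP in the gas phase. The thermal step to enthalpy leads to an 18.1 kcal/mol barrier in enthalpy above the separated molecules at ωB97M-V/def2-TZVP//B3LYP-D3(BJ)/def2-SVP in the gas phase. For the free energy, going from electronic energy to free energy (harmonic, 1 atm) at B3LYP-D3(BJ)/def2-SVP in the gas phase raises the barrier, counted from the separated molecules, by 14.3 kcal/mol. The corresponding value is a 32.0 kcal/mol barrier in free energy (harmonic, 1 atm) above the separated molecules at ωB97M-V/def2-TZVP//B3LYP-D3(BJ)/def2-SVP in the gas phase. Treating the low modes after Grimme yields a 32.6 kcal/mol barrier in free energy (low modes after Grimme, 1 atm) above the separated molecules at ωB97M-V/def2-TZVP//B3LYP-D3(BJ)/def2-SVP in the gas phase. Changing the standard state as well leaves a 30.7 kcal/mol barrier in free energy (low modes after Grimme, 1 M) above the separated molecules at ωB97M-V/def2-TZVP//B3LYP-D3(BJ)/def2-SVP in the gas phase.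

The remaining choice is the starting point of the count. The two partners form a complex on the way to the saddle point, and from there the computed climb is a 22.6 kcal/mol barrier in electronic energy above the complex of the two partners at ωB97M-V/def2-TZVP//B3LYP-D3(BJ)/def2-SVP in the gas phase.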